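Two bonds have to be made in `COc1ccc([CH:5]=[N+:2]=[N-:9])cc1.FC(F)(F)[C:4]#[CH:8]>>COc1ccc([C@H:5]2[N:2]=[N:9][CH:8]=[C:4]2C(F)(F)F)cc1`, C5-C4 and N9-C8, and no bond is broken outright. As drawn, from left to right, this step is a 1,3-dipolar cycloaddition of a diazo compound to an alkyne. The diazo compound is a chain of three atoms, C5, N2 and N9, with C5-N2 and N2-N9 both drawn as double bonds. N2 bears a formal positive charge and the terminal atom N9 a formal negative charge. C5 carries one hydrogen and a benzene ring, and that ring has a methoxy group para to the carbon attached to C5. In the alkyne, C4 and C8 are joined by a triple bond. C4 carries the trifluoromethyl group and C8 carries a hydrogen, which makes this a terminal alkyne. The labels pair the ends of the two chains: C5 of the diazo compound bonds to C4, the alkyne carbon with the trifluoromethyl group, and N9 bonds to C8, the alkyne carbon with the hydrogen. C5-N2 drops to a single bond, and the triple bond C4-C8 drops to a double bond. N2-N9 is drawn as a double bond on both sides of the arrow. C5, N2, N9, C8 and C4 are the reacting atoms, and at the saddle point they form a ring of five atoms. The product contains a new five-membered ring with no formal charges. C5 is its one saturated ring atom, a stereocentre drawn with one configuration that now bears a hydrogen, the methoxy-substituted benzene ring, N2 and C4. The geometries come from B3LYP-D3(BJ)/def2-SVP; the barriers, electronic energies in the gas phase, count from the separated molecules. The barrier of this step: 5.4 kcal/mol at B3LYP-D3(BJ)/def2-SVP; 8.8 kcal/mol at B3LYP-D3(BJ)/def2-TZVP; the move, +3.4 kcal/mol. That move has a median of +2.8 kcal/mol in its class (226 steps computed alike) and runs from +1.8 kcal/mol to +4.6 kcal/mol in eight of ten: this step lies inside that span. The barrier at B3LYP-D3(BJ)/def2-SVP with the class's median added came within 1.8 kcal/mol of the barrier at B3LYP-D3(BJ)/def2-TZVP in eight of ten or more of these steps: allow for as much on a next step of the class. On this step itself 5.4 kcal/mol with the median added gives 8.2 kcal/mol, 0.6 kcal/mol from the 8.8 kcal/mol at B3LYP-D3(BJ)/def2-TZVP: within that allowance.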